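Which groups sit on or next to the reacting atoms of this step, `COC(=O)[C:4]1=[CH:1][C@H:5]2C[C@@](C)(C(F)(F)F)[C@@H:6]1[O:8][C:3]2=O>>COC(=O)[C:4]1=[CH:6][C@](C)(C(F)(F)F)C[CH:5]=[CH:1]1.O=[C:3]=[O:8]`?

The step drawn here, read from left to right, is a retro-Diels-Alder loss of carbon dioxide from the bicyclic adduct of a 2-pyrone and an alkene.

C4 carries the methyl ester group and is double-bonded to C1, which bears one hydrogen. C5 and C6 are the two bridgeheads, and each bears one hydrogen. Next to C6 stands a quaternary carbon with a methyl group and a trifluoromethyl group. Next to C5 stands a methylene group, which links C5 to that quaternary carbon.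

How is the bridge built? The adduct has a carbocyclic ring of six members, spanned by a lactone bridge of two atoms. O8 is bonded to C6 and to C3. C3 is bonded to C5 and bears the carbonyl oxygen.

Which bonds break? Two bonds break: C5-C3 and C6-O8. They are the two links between the bridge and the bridgeheads. The bridge leaves as carbon dioxide, and in that molecule O8-C3 rises to a double bond.

What is new in the ring that remains? C5-C1 rises to a double bond, C4-C6 rises to a double bond, and C1-C4 drops to a single bond. The ring is now a cyclohexadiene, its two double bonds joined through C1-C4, and the ester group stands on a carbon of the diene.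

Both barriers are electronic energies in the gas phase, counted from the reactant at its lowest located minimum, on geometries from B3LYP-D3(BJ)/def2-SVP.

This step's barrier is 40.0 kcal/mol at M06-2X/def2-TZVP and 39.5 kcal/mol at ωB97M-V/def2-TZVP: it moves by -0.5 kcal/mol. That move has a median of -0.5 kcal/mol in its class (244 steps computed alike) and runs from -0.7 kcal/mol to -0.2 kcal/mol in eight of ten: this step lies inside that span. For a next step of this class computed alike, add the class's median to its barrier at M06-2X/def2-TZVP and allow 0.3 kcal/mol either way for the barrier at ωB97M-V/def2-TZVP: in the class itself that held for eight of ten or more of the steps. If nothing is added, this step's barrier at M06-2X/def2-TZVP is 0.5 kcal/mol off the one at ωB97M-V/def2-TZVP; the class's median added gives a sum of 39.5 kcal/mol, 0.0 kcal/mol away: within the allowance. This step belongs to the 244 steps counted.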